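What can be read off the drawing before anything is computed? One molecule is `Clc1ccc(/[CH:6]=[S+:2]/[O-:1])cc1`: C6 carries a hydrogen and the chlorophenyl ring and is double-bonded to S2, and S2 carries O1, with a formal positive charge on S2 and a formal negative charge on O1. The other is `C[C:3]#[C:8]CO`: a triple bond joins C3 and C8, with a methyl group on C3 and a hydroxymethyl group on C8.

The first thing to settle is which end meets which. Two ways exist, and each closes a ring of five atoms. Path 1 is `Clc1ccc(/[CH:6]=[S+:2]/[O-:1])cc1.C[C:3]#[C:8]CO>>C[C:3]1=[C:8](CO)[O:1][S:2][C@@H:6]1c1ccc(Cl)cc1`: C6-C3 forms and O1-C8 forms. Path 2 is `Clc1ccc(/[CH:6]=[S+:2]/[O-:1])cc1.C[C:3]#[C:8]CO>>C[C:3]1=[C:8](CO)[C@@H:6](c2ccc(Cl)cc2)[S:2][O:1]1`: C6-C8 forms and O1-C3 forms. On both, C6-S2 drops to a single bond and C3-C8 drops to a double bond. The bonds alone leave the two ways distinguished only by the groups at each end of the triple bond.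

What, from the structures alone, might tell them apart? The forecaster reasoned that the hydroxymethyl group would make C8 slightly more electrophilic. It reasoned that this should nudge C6 toward C8 in path 2. The forecaster thought that the alkyne was so nearly symmetric that the nudge would be small. The forecaster pictured the hydroxyl hydrogen of path 1 reaching O1 as that oxygen bonded to C8. That contact should be geometrically much harder in path 2. The forecaster judged that the contact would outweigh the nudge. The forecaster expected that path 1 would have the lower barrier and that the gap between the two would be clear.

Unless something else is named, an energy here is an electronic energy at ωB97M-V/def2-TZVP on geometries from B3LYP-D3(BJ)/def2-SVP in the gas phase, and a barrier is counted from the separated molecules. The blind forecast that path 1 would have the lower barrier holds: the barrier in electronic energy above the separated molecules at ωB97M-V/def2-TZVP//B3LYP-D3(BJ)/def2-SVP in the gas phase on path 1, 15.4 kcal/mol, is lower than that on path 2, 17.7 kcal/mol. As for the size of the gap, the blind forecast of 2.5 kcal/mol for the gap by which path 1 would lie below the other, both barriers taken in electronic energy above the separated molecules at ωB97M-V/def2-TZVP//B3LYP-D3(BJ)/def2-SVP in the gas phase, came out 0.2 kcal/mol too large, which counts as a hit.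

Two barrier heights still say nothing about the structures at the top, so the saddle points come next. The charges are IAO charges and the bond orders are of Wiberg's kind, in the IAO basis, at B3LYP-D3(BJ)/def2-SVP. How far apart are the reacting atoms on each path? Path 1 shows 2.13 Å for C6-C3 and 2.25 Å for O1-C8 at the transition state of path 1. Path 2 shows 2.21 Å for C6-C8 and 2.18 Å for O1-C3 at the transition state of path 2. How far along the way do these structures stand? The transition state is early in both paths.

With both saddle points in view, the two barriers can be set side by side: the barrier in electronic energy above the separated molecules at ωB97M-V/def2-TZVP//B3LYP-D3(BJ)/def2-SVP in the gas phase of path 2 lies 2.3 kcal/mol above that of path 1. In the calculation, path 1 is favoured over path 2, of the paths computed.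

Can anything be seen in the charges at those saddle points? Start with the atoms of the sulfur unit. The two paths are about the same in the charge on C6 and the charge on O1, all at the transition state. That leaves the two carbons of the former triple bond to ask about. Path 1 has a charge of -0.07 e on C3 at the transition state of path 1 and a charge of 0.03 e on C8. Path 2 has a charge of -0.12 e on C8 at the transition state of path 2 and a charge of 0.05 e on C3.

What about the two ring products, `CC1=C(CO)OS[C@@H]1c1ccc(Cl)cc1` and `CC1=C(CO)[C@@H](c2ccc(Cl)cc2)SO1`? The reaction energy in electronic energy between the separate, relaxed molecules of the two sides at ωB97M-V/def2-TZVP//B3LYP-D3(BJ)/def2-SVP in the gas phase on path 1, -52.8 kcal/mol, is higher than that on path 2, -54.4 kcal/mol.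

One check remains for a sceptic: what do the barriers come to with the method that supplied the geometries? The barrier in electronic energy above the separated molecules at B3LYP-D3(BJ)/def2-SVP in the gas phase on path 2, 8.3 kcal/mol, is higher than that on path 1, 4.0 kcal/mol.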